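I start with the bonds that change, and I write out the whole step: `C1=C([C@@H]2CCc3ccccc3[C:8]2=[O:3])CCc2ccccc21.[MnH:4]<-1<-2(<-[NH:7](CC[P:5]1(C)C)CC[P:1]2(C)C)(<-[C-]#[O+])<-[C-]#[O+]>>[Mn+:4]<-1<-2(<-[C-]#[O+])(<-[P:5](CC[NH:7]2CC[P:1]1(C)C)(C)C)<-[C-]#[O+].C1=C([C@@H]2CCc3ccccc3[C@@H:8]2[O-:3])CCc2ccccc21`. By the drawing, C8-H4 forms while Mn4-H4 breaks. The step is the shift of a hydride from a pincer complex of manganese to a carbonyl group, as far as the ion pair. In the drawing an arrow marks a bond for which the ligand gives both electrons. Behind both energies and geometries stands a neural network potential named OrbMol v2. I look at the metal now. In the starting complex Mn4 bears two carbon monoxide ligands and an amine pincer with two dimethylphosphino arms. Mn4 also holds the hydride H4, and N7 carries H7. The partner is a ketone. C8 bears O3 and sits in a six-membered ring fused to a benzene ring. The carbon beside C8 carries a dihydronaphthalenyl group. The two drawn molecules lie together as a single complex at the start. All three points were treated with paired spins, as a singlet.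

The forecaster saw the structures, the type of step, the method and a remark on the start, but no number. The forecaster judged the hydride H4 fairly reactive, as the phosphino arms and the amine pushed back the density that the carbonyl ligands pulled from the metal. It reasoned that the methyl groups on phosphorus left the approach open, and that H7 was the key feature, able to hydrogen-bond to O3, polarise the ketone and hold the developing alkoxide. It expected charge separation in the gas phase to be very costly without that contact. It judged the ketone only a moderate acceptor, as the carbonyl lost some conjugation with the aryl ring on pyramidalising and the neighbouring bicyclic alkenyl group hindered C8. It reasoned that electrostatic attraction and the hydrogen bond from H7 to O3 sustained the ion pair, and that trading the metal hydride for a carbon-hydrogen bond left that pair modestly uphill. It expected a somewhat late saddle point, not far in energy from the ion pair.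

I turn to the geometry and follow H4 first. C8-H4 is 1.64 Å at the saddle point. Mn4-H4 reads 1.74 Å at the transition state. The angle Mn4-H4-C8 measures 151° at the transition state. I keep H7 in view. At the saddle point O3···H7 comes to 1.71 Å. N7-H7 is 1.03 Å at the transition state. At the saddle point O3-C8 reads 1.25 Å. I check the pincer around the metal. At the transition state Mn4-N7 stands at 2.14 Å. Mn4-P5 stands at 2.26 Å at the saddle, and at the transition state Mn4-P1 measures 2.26 Å. No bond lengths are given for the start and the end, as too few were checked. At the end H7 is still on N7 and holds O3, and the two ions lie together as a pair. Though it is not drawn, at the end H4 is still held by Mn4 as well. I set the forecast beside these distances. The forecast of 1.55 Å for C8-H4 in the transition structure lay 0.09 Å too short. The forecast of 1.75 Å for Mn4-H4 at the transition state turned out 0.01 Å too long.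

I turn to the energies. OrbMol v2 was fitted to ωB97M-V/def2-TZVPD; a small network trained at this level on similar steps corrected its electronic energies. Electronic energies contain no zero-point energy, while a hydrogen moves in this step. Values are gas-phase electronic energy, measured from the starting minimum. I read a climb of 9.1 kcal/mol to the saddle point. A single conformer and arrangement of the partners was followed, and a lower one is not ruled out. The second minimum sits 5.2 kcal/mol above the first. I also get a return barrier of 3.9 kcal/mol. On the barrier the forecaster named 12.0 kcal/mol, which is 2.9 kcal/mol too high. For end minus start the forecast stood at 6.0 kcal/mol, 0.8 kcal/mol too high.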